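`Clc1ccc([C:1]#[N+:2][S-:9])cc1.C1CC1[C:7]#[CH:4]>>Clc1ccc(-[c:1]2[n:2][s:9][cH:4][c:7]2C2CC2)cc1`

`Clc1ccc([C:1]#[N+:2][S-:9])cc1.C[C:7]#[CH:4]>>C[c:7]1[c:1](-c2ccc(Cl)cc2)[n:2][s:9][cH:4]1`

The pair shown is made of two reactions of a single class: from left to right as drawn, a 1,3-dipolar cycloaddition of a nitrile sulfide to an alkyne each time.

The cyclopropyl member and the methyl member share one partner on the left-hand side: the nitrile sulfide. I read it from the chlorophenyl ring, which carries chlorine opposite C1. C1 is triple-bonded to N2, and N2 is bonded to S9, with a formal plus charge on N2 and a formal minus charge on S9. The other partner in each case is a terminal alkyne, with C7 triple-bonded to C4 and a hydrogen on C4.

The right-hand side of each reaction is a single molecule with a five-membered ring. That ring is made of C1, N2, S9, C4 and C7, in that order. Two bonds are new: C1-C7 and S9-C4. The triple bond between C1 and N2 is lost, and so is the triple bond between C7 and C4; each pair of atoms stays joined, now by a bond of the ring. The formal charges on N2 and S9 are gone as well.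

The one group that changes is on C7: a cyclopropyl ring in the cyclopropyl member, a methyl group in the methyl member. On the left-hand side it hangs on the alkyne carbon C7. On the right-hand side it hangs on C7 as a ring carbon, bonded to both C1 and C4. On each side, then, the group sits directly on an atom whose bonds change.

The structures of reactants and products were optimised once, at B3LYP-D3(BJ)/def2-SVP, and their harmonic frequencies come from that level too; both reaction energies are defined alike: the difference between the separate, relaxed molecules of the two sides, with the left-hand side subtracted; which member has the lower, that is the more negative, reaction energy is said only for differences above 1.0 kcal/mol; the four reaction energies are computed at B3LYP-D3(BJ)/def2-SVP for the gas phase; free energy is meant at 298.15 K, with each molecule as an ideal gas at 1 atm; two molecules end as one in both reactions: translation and rotation are given up for vibration, a loss of entropy that the free energy counts and the electronic energy does not.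

In electronic energy, -78.3 kcal/mol is computed as the reaction energy of the cyclopropyl member, -77.2 kcal/mol as that of the methyl member: a difference of 1.1 kcal/mol, and the cyclopropyl member lies lower.

In free energy the reaction energy of the cyclopropyl member is -60.4 kcal/mol and that of the methyl member -60.2 kcal/mol; with a difference of 0.2 kcal/mol no lower member is named.

The difference, the methyl member's reaction energy less the cyclopropyl member's, is what a formal exchange would cost or give: the methyl member's reaction forwards together with the cyclopropyl member's backwards.

On going from electronic energy to free energy the reaction energy of the cyclopropyl member shifts by +17.9 kcal/mol, the one of the methyl member by +17.0 kcal/mol; the difference was +1.1 kcal/mol and becomes +0.2 kcal/mol: a change of 0.9 kcal/mol.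

For 363 pairs from 281 reactions of the class, a reaction energy shifts by 16.9 kcal/mol in the median, a difference by 0.3 kcal/mol (sizes only); eight in ten differences change by 0.8 kcal/mol at most; a lower member can be named in electronic energy in 186 pairs: in free energy the same member is lower in 170, the other in none, and the call is too close in 16; that count includes this pair.

In the case of one more pair from this class, estimate the difference in free energy by the one in electronic energy; eight times out of ten the two lie within 0.8 kcal/mol; in 170 of the 186 ranked pairs the lower member stays the same; for a single reaction energy the median shift is 16.9 kcal/mol, two times the difference's 0.3 kcal/mol or more; the 0.8 kcal/mol reflects how the differences scatter, not how accurate the harmonic treatment is.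

This pair's own difference changes by 0.9 kcal/mol between the two settings, outside the rule's 0.8 kcal/mol; the ranking that can be given in electronic energy, with the cyclopropyl member lower, is too close to call in free energy.

How often such an estimate holds was counted on some computed cases of the class; for further cases it may hold less often.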